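How high is the barrier for `C[CH:3]=[N+:1]=[N-:5].C[C:2](C)=[CH:4]C1CC1>>C[C@H:3]1[N:1]=[N:5][C@H:4](C2CC2)[C:2]1(C)C`, and how far along are the bonds at its transition state?

The forecaster's first thought on seeing these structures was that the two molecules would make a poor electronic match. As drawn, from left to right, this step is a 1,3-dipolar cycloaddition of a diazo compound to an alkene. Partner A is `C[CH:3]=[N+:1]=[N-:5]`, which bears N1, C3 and N5, and partner B is `C[C:2](C)=[CH:4]C1CC1`, which bears C2 and C4.

Let us read the drawing before going on. C3 carries one methyl group and stands at one end of the diazo unit, with N1 in the middle and N5 at the other end. C2 carries two methyl groups, C4 carries a cyclopropyl group, and a double bond joins these two carbons. Two bonds form, C3-C2 and N5-C4, and they close a ring of five atoms that holds C3, N1, N5, C4 and C2. C3-N1 and C2-C4 each drop to a single bond.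

The forecaster reasoned that C3 would be the nucleophilic end of partner A and that its methyl group would strengthen that character. It reasoned that partner B would offer no low-lying acceptor orbital, because its methyl and cyclopropyl groups should make it electron-rich as well. The forecaster concluded that two partners both wanting to donate would give a sluggish step. It expected the two methyl groups on C2 to hinder the approach of C3, and the cyclopropyl group should hinder the nitrogen side as well. All this should put the barrier above that of a plain diazo compound with a simple alkene.

For the geometry, the forecaster reasoned that C3 should start bonding to C2. It expected the cyclopropyl group to support the positive character developing at C4, and it thought that N5 would trail behind. It expected the two methyl groups on C2 to keep C3-C2 from being very advanced. It expected N5-C4 to be the longer of the two bonds at the saddle point. The forecaster pictured a saddle point that would sit midway between the two ends of the path.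

Now to the calculation. Unless something else is named, an energy here is an electronic energy at ωB97M-V/def2-TZVP on geometries from B3LYP-D3(BJ)/def2-SVP in the gas phase and a barrier is counted from the complex of the two partners. The calculation places the HOMO of partner A at -5.7 eV at B3LYP-D3(BJ)/def2-SVP and the LUMO of partner A at -1.2 eV at B3LYP-D3(BJ)/def2-SVP. For the other molecule it has the HOMO of partner B at -6.0 eV at B3LYP-D3(BJ)/def2-SVP and the LUMO of partner B at 0.6 eV at B3LYP-D3(BJ)/def2-SVP. Pairing these orbitals across the two molecules, the gap from the HOMO of partner A to the LUMO of partner B at B3LYP-D3(BJ)/def2-SVP, 6.3 eV, is larger than the gap from the HOMO of partner B to the LUMO of partner A at B3LYP-D3(BJ)/def2-SVP, 4.8 eV.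

Next comes the price of reshaping both molecules for the saddle point. The electronic distortion energy of partner A at B3LYP-D3(BJ)/def2-SVP in the gas phase, 20.0 kcal/mol, is larger than that of partner B, 10.9 kcal/mol. The 20.0 kcal/mol of electronic energy to distort partner A, the 10.9 kcal/mol of electronic energy to distort partner B and the electronic interaction energy of -15.5 kcal/mol between them add up to the barrier of 15.4 kcal/mol in electronic energy above the separated molecules at B3LYP-D3(BJ)/def2-SVP in the gas phase. Beside that barrier stands a barrier of 20.6 kcal/mol at B3LYP-D3(BJ)/def2-SVP in the gas phase, in electronic energy, above the complex of the two partners. One caution: in a basis of this size each partner borrows the other's basis functions once the two are close, which lowers the complex and the transition state by a few kcal/mol against the separated molecules (basis-set superposition). What does a surrounding medium do to the barrier? Going from the gas phase to the SMD (solvation model based on density) continuum model of acetonitrile at B3LYP-D3(BJ)/def2-SVP, in electronic energy, moves the barrier, counted from the separated molecules, by 0.7 kcal/mol: the two values count as about the same. Going from the gas phase to the SMD (solvation model based on density) continuum model of toluene at B3LYP-D3(BJ)/def2-SVP, in electronic energy, moves the barrier, counted from the separated molecules, by 0.9 kcal/mol: the two values count as about the same.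

The question asked at the start has its answer in a barrier of 22.8 kcal/mol at ωB97M-V/def2-TZVP//B3LYP-D3(BJ)/def2-SVP in the gas phase, in electronic energy, above the complex of the two partners. The blind forecast of 24.0 kcal/mol for the barrier in electronic energy above the complex of the two partners at ωB97M-V/def2-TZVP//B3LYP-D3(BJ)/def2-SVP in the gas phase proved 1.2 kcal/mol too high, which counts as a hit. The step as a whole comes with a reaction energy of -35.5 kcal/mol at ωB97M-V/def2-TZVP//B3LYP-D3(BJ)/def2-SVP in the gas phase, in electronic energy, between the minima at the two ends of the path.

Now the geometry of the saddle point. The optimised structure has C3-C2 at 2.28 Å at the transition state. The forecast of 2.30 Å for C3-C2 proved 0.02 Å too long, which counts as a hit. On the nitrogen side of the ring stands N5-C4 at 2.27 Å. The forecast of 2.52 Å for N5-C4 proved 0.25 Å too long. The product itself has C3-C2 at 1.55 Å at the product end of the path and N5-C4 at 1.50 Å.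

Charges are IAO charges and bond orders are Wiberg bond orders in the IAO basis, at B3LYP-D3(BJ)/def2-SVP. Among the forming bonds the saddle point has C3-C2 with a bond order of 0.33 at the transition state and N5-C4 with a bond order of 0.30. Among the bonds already present one finds C3-N1 with a bond order of 1.26, C2-C4 with a bond order of 1.51 and N1-N5 with a bond order of 2.26. The bond order of C3-C2 at the transition state, 0.33, and that of N5-C4, 0.30, are about the same. As for charge, partner A has given up 0.05 e of charge at the transition state, and partner B has taken up 0.05 e of charge at the transition state. Along the path the bonds change in one stage.

How far have the forming bonds come on their way to the product? C3-C2 has covered 35% of the way to its product bond order at the transition state, and N5-C4 has covered 31% of the way to its product bond order. The two forming bonds have made 33% of their change in bond order on average. The blind forecast that the transition state would be central does not hold: the saddle point is early.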